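The forecaster had the drawn structures, the list of bonds that change, and the question of how high the climb is. It had no geometry and no energy from any calculation. The starting materials are `C[CH:3]=[C:9]=O` and `[CH:7]1=[CH:4]CC1`, and the product is `C[C@H:3]1[C:9](=O)[C@H:4]2CC[C@H:7]21`, in which a new four-membered ring carrying a ketone and a methyl group is fused onto the four-membered ring that was already there. For naming, partner A is `C[CH:3]=[C:9]=O`, which bears C3 and C9, and partner B is `[CH:7]1=[CH:4]CC1`, which bears C4 and C7. On the drawing, C3-C7 forms and C9-C4 forms.

The forecaster reasoned that C9 would be the electrophilic carbon of partner A. It expected C4 of partner B to attack there, so that the bond to C9 should be short at the saddle point. The forecaster thought that C3 would have to turn its substituents before it could bond, and that the methyl group would get in the way. The contact from C3 to C7 was therefore expected to stay long. On the energy, the forecaster argued that the methyl group should make the climb somewhat harder. It thought that the small ring of partner B would ease it somewhat. The forecaster judged that bringing two molecules into one saddle point would carry its own cost in free energy, and that additions of this kind to plain alkenes would be demanding. With one bond expected to be made in good part and the other only starting, the forecaster concluded that the saddle point should be central.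

Now to the optimised saddle point, starting with the bond at the carbonyl carbon. The calculation finds a C9-C4 distance of 1.76 Å at the transition state, against a C9-C4 distance of 1.53 Å at the product end of the path. On that distance, the blind forecast of 1.85 Å for C9-C4 at the transition state came out 0.09 Å too long, which counts as a hit. The other contact, at the methyl-bearing carbon, shows a C3-C7 distance of 2.72 Å, to be set beside a C3-C7 distance of 1.56 Å at the product end of the path. The blind forecast of 2.55 Å for C3-C7 at the transition state came out 0.17 Å too short.

Distances tell only part of how much bonding is there, and bond orders fill in the rest; bond orders are Wiberg bond orders in the IAO basis, at B3LYP-D3(BJ)/def2-SVP. By that count the bond order of C3-C7 at the transition state, 0.25, is smaller than that of C9-C4, 0.60. The two bonds that were double in the starting materials have also given way: the saddle point has a bond order of 1.42 for C3-C9 at the transition state and a bond order of 1.26 for C4-C7. Put as progress, C9-C4 stands at 63% of its change in bond order, while C3-C7 stands at 26% of its change in bond order. The motion across the top has a single imaginary frequency of 426i cm-1, and in it C9-C4 makes up 84% of the stretching of the two forming bonds in the imaginary mode. Averaged over both, the two forming bonds have made 45% of their change in bond order on average at the transition state. Regarding where the saddle point lies between the two ends, the blind forecast that the transition state would be central holds: the saddle point is central.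

The energies need a convention before they mean anything: what follows is free energy (harmonic, 1 atm) at ωB97M-V/def2-TZVP on geometries from B3LYP-D3(BJ)/def2-SVP in the gas phase wherever nothing else is named, with each barrier counted from the complex of the two partners. A useful way into the cost is to ask what each molecule pays to reach its shape at the saddle point. Between the two, the electronic distortion energy of partner A at B3LYP-D3(BJ)/def2-SVP in the gas phase, 36.3 kcal/mol, is larger than that of partner B, 11.8 kcal/mol. Against these two costs stands an electronic interaction energy of -19.0 kcal/mol between the two distorted partners at the transition state at B3LYP-D3(BJ)/def2-SVP in the gas phase. The overall change from end to end is a reaction energy in free energy (harmonic, 1 atm) between the minima at the two ends of the path at ωB97M-V/def2-TZVP//B3LYP-D3(BJ)/def2-SVP in the gas phase that comes to -21.5 kcal/mol. What remains is the height of the climb itself, checked with several functionals: keeping the structures of the saddle point and of the minima on both sides as B3LYP-D3(BJ)/def2-SVP gave them, the barrier in free energy (harmonic, 1 atm) above the complex of the two partners in the gas phase is 37.5 kcal/mol at B3LYP-D3(BJ)/def2-SVP, 42.4 kcal/mol at M06-2X/def2-TZVP, 41.4 kcal/mol at ωB97M-V/def2-SVP, 40.3 kcal/mol at ωB97X-D/def2-SVP and 42.3 kcal/mol at ωB97M-V/def2-TZVP. For the height, the blind forecast of 26.0 kcal/mol for the barrier in free energy (harmonic, 1 atm) above the complex of the two partners at ωB97M-V/def2-TZVP//B3LYP-D3(BJ)/def2-SVP in the gas phase came out 16.3 kcal/mol too low.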